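`Br/[CH:2]=[CH:1]/[CH:5]=[CH2:7].N#C/[CH:9]=[CH:8]/Cl`

Two new single bonds have to be made, C7-C8 and C2-C9, and no bond of the drawn structures is broken outright. The diene `Br/[CH:2]=[CH:1]/[CH:5]=[CH2:7]` carries bromine on C2 and ends in the methylene carbon C7. The alkene `N#C/[CH:9]=[CH:8]/Cl` carries chlorine on C8 and the cyano group on C9. Joining C7 to C8 and C2 to C9 closes a ring, and the other changes can be read from the drawing. C7-C5 drops to a single bond. C1-C2 drops to a single bond. C8-C9 drops to a single bond. C5-C1 rises to a double bond. The product `N#C[C@@H:9]1[C@@H:2](Br)[CH:1]=[CH:5][CH2:7][C@H:8]1Cl` is a cyclohexene in which bromine, the cyano group and chlorine stand on the neighbouring carbons C2, C9 and C8. At the saddle point the reacting atoms form a ring of six atoms, and the approach is exo. The saddle point and the minima on both sides of it were optimised at B3LYP-D3(BJ)/def2-SVP in the gas phase; every other level enters as a single-point energy on those structures. How high is the barrier at the level that gave the geometries? What does each of the other levels give for this same saddle point? How much energy is set free at each of them? By how much does each barrier differ from that of the geometry's own level? For the energies a convention is needed: barriers are counted from the separated molecules; unless something else is named they are given in electronic energy, in the gas phase, at B3LYP-D3(BJ)/def2-SVP. The geometry's own level yields a barrier of 13.7 kcal/mol in electronic energy above the separated molecules at B3LYP-D3(BJ)/def2-SVP in the gas phase. The same functional name with its dispersion term left out, in two basis sets, comes next. One single point gives a barrier of 24.2 kcal/mol in electronic energy above the separated molecules at B3LYP/6-31G(d)//B3LYP-D3(BJ)/def2-SVP in the gas phase. The other gives a barrier of 24.7 kcal/mol in electronic energy above the separated molecules at B3LYP/def2-SVP//B3LYP-D3(BJ)/def2-SVP in the gas phase. Two levels with a triple-zeta basis set remain. One of them gives a barrier of 19.4 kcal/mol in electronic energy above the separated molecules at M06-2X/def2-TZVP//B3LYP-D3(BJ)/def2-SVP in the gas phase. For the other the calculation finds a barrier of 21.8 kcal/mol in electronic energy above the separated molecules at ωB97X-D/def2-TZVP//B3LYP-D3(BJ)/def2-SVP in the gas phase.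

The reaction energies are taken in the same order of levels. The optimisation level has a reaction energy of -45.2 kcal/mol in electronic energy between the separate, relaxed molecules of the two sides at B3LYP-D3(BJ)/def2-SVP in the gas phase. Then come a reaction energy of -36.2 kcal/mol in electronic energy between the separate, relaxed molecules of the two sides at B3LYP/6-31G(d)//B3LYP-D3(BJ)/def2-SVP in the gas phase and a reaction energy of -35.5 kcal/mol in electronic energy between the separate, relaxed molecules of the two sides at B3LYP/def2-SVP//B3LYP-D3(BJ)/def2-SVP in the gas phase. The two remaining levels give a reaction energy of -44.7 kcal/mol in electronic energy between the separate, relaxed molecules of the two sides at M06-2X/def2-TZVP//B3LYP-D3(BJ)/def2-SVP in the gas phase and a reaction energy of -44.8 kcal/mol in electronic energy between the separate, relaxed molecules of the two sides at ωB97X-D/def2-TZVP//B3LYP-D3(BJ)/def2-SVP in the gas phase.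

The shifts of the barrier against the geometry's own level are what is still open. Going from B3LYP-D3(BJ)/def2-SVP to B3LYP/6-31G(d)//B3LYP-D3(BJ)/def2-SVP, in electronic energy in the gas phase, raises the barrier, counted from the separated molecules, by 10.5 kcal/mol. Going from B3LYP-D3(BJ)/def2-SVP to B3LYP/def2-SVP//B3LYP-D3(BJ)/def2-SVP, in electronic energy in the gas phase, raises the barrier, counted from the separated molecules, by 11.0 kcal/mol. Going from B3LYP-D3(BJ)/def2-SVP to M06-2X/def2-TZVP//B3LYP-D3(BJ)/def2-SVP, in electronic energy in the gas phase, raises the barrier, counted from the separated molecules, by 5.7 kcal/mol. Going from B3LYP-D3(BJ)/def2-SVP to ωB97X-D/def2-TZVP//B3LYP-D3(BJ)/def2-SVP, in electronic energy in the gas phase, raises the barrier, counted from the separated molecules, by 8.1 kcal/mol.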